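As drawn, `[CH:6]#[N+:1][O-:7]` is a chain of three heavy atoms: C6 bears a hydrogen, N1 a formal positive charge and O7 a formal negative charge. Its partner `O=C1CCC[CH:2]=[C:9]1F` is a six-membered ring holding a carbonyl group next to the double bond C2-C9. C9 carries the fluorine and is bonded to the carbonyl carbon; C2 carries a hydrogen and is bonded to a ring methylene. In the product `O=C1CCC[C@@H:2]2[CH:6]=[N:1][O:7][C@:9]12F` the bonds C6-C2 and O7-C9 are new bonds, C2-C9 drops to a single bond, and C6-N1 drops to a double bond. At the saddle point the reacting atoms form a ring of five atoms.

How high does this saddle point lie, and how does the answer depend on what is meant by the barrier? A convention is needed before any value: unless something else is named, an energy here is an electronic energy at ωB97M-V/def2-TZVP on geometries from B3LYP-D3(BJ)/def2-SVP in the gas phase, and a barrier is counted from the separated molecules. On that footing the computed result is a 14.6 kcal/mol barrier in electronic energy above the separated molecules at ωB97M-V/def2-TZVP//B3LYP-D3(BJ)/def2-SVP in the gas phase.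

The kind of energy comes next. With vibrational zero-point terms the calculation gives a 15.8 kcal/mol barrier in electronic energy with zero-point energy above the separated molecules at ωB97M-V/def2-TZVP//B3LYP-D3(BJ)/def2-SVP in the gas phase. The thermal step leads to a 14.9 kcal/mol barrier in enthalpy above the separated molecules at ωB97M-V/def2-TZVP//B3LYP-D3(BJ)/def2-SVP in the gas phase. For the step to free energy, going from electronic energy to free energy (harmonic, 1 atm) at B3LYP-D3(BJ)/def2-SVP in the gas phase raises the barrier, counted from the separated molecules, by 12.5 kcal/mol. With the low modes treated separately the same saddle point has a 27.2 kcal/mol barrier in free energy (low modes after Grimme, 1 atm) above the separated molecules at ωB97M-V/def2-TZVP//B3LYP-D3(BJ)/def2-SVP in the gas phase. The standard state of a free energy for dissolved species is a fixed reference concentration of every solute, in place of the fixed reference pressure used for a gas. Quoted for that reference, the value is a 25.3 kcal/mol barrier in free energy (low modes after Grimme, 1 M) above the separated molecules at ωB97M-V/def2-TZVP//B3LYP-D3(BJ)/def2-SVP in the gas phase.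

What do other levels of theory make of identical geometries? Side by side, the barrier in electronic energy above the separated molecules in the gas phase, always with the saddle point and the minima on both sides as optimised at B3LYP-D3(BJ)/def2-SVP, comes to 9.2 kcal/mol at B3LYP-D3(BJ)/def2-SVP, 12.9 kcal/mol at M06-2X/6-31G(d), 11.6 kcal/mol at PBE0-D3(BJ)/def2-TZVP, 13.2 kcal/mol at ωB97X-D/def2-SVP and 14.6 kcal/mol at ωB97M-V/def2-TZVP. Against the level of the geometry itself, in electronic energy in the gas phase, the change from B3LYP-D3(BJ)/def2-SVP to PBE0-D3(BJ)/def2-TZVP//B3LYP-D3(BJ)/def2-SVP raises the barrier, counted from the separated molecules, by 2.3 kcal/mol. Likewise, in electronic energy in the gas phase, the change from B3LYP-D3(BJ)/def2-SVP to M06-2X/6-31G(d)//B3LYP-D3(BJ)/def2-SVP raises the barrier, counted from the separated molecules, by 3.7 kcal/mol. Finally, in electronic energy in the gas phase, the change from B3LYP-D3(BJ)/def2-SVP to ωB97X-D/def2-SVP//B3LYP-D3(BJ)/def2-SVP raises the barrier, counted from the separated molecules, by 4.0 kcal/mol.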